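`[cH:6]1[cH:8][n:2][n:11][cH:4][n:1]1.CO/[CH:9]=[CH:3]/C>>CO[C@H:9]1[C@@H:4]2[N:11]=[N:2][C@@H:8]([CH:6]=[N:1]2)[C@@H:3]1C`

`[cH:6]1[cH:8][n:2][n:11][cH:4][n:1]1.C/[CH:3]=[CH:9]/[N+](=O)[O-]>>C[C@@H:3]1[C@H:8]2[CH:6]=[N:1][C@H:4]([N:11]=[N:2]2)[C@H:9]1[N+](=O)[O-]`

The pair shown is made of two reactions of a single class: each time, from left to right as drawn, a Diels-Alder reaction of an azine with an alkene or allene.

In the methoxy member and the nitro member alike, the left-hand side holds the same six-membered azine ring, with C4, N1, C6, C8, N2 and N11 in that order around it, and beside it an open-chain alkene whose double bond joins C3 and C9, with a methyl group on C3. Each right-hand side is one bicyclic molecule with bridgeheads C4 and C8, linked by three bridges of two atoms each: N11 and N2, N1 and C6, C9 and C3. Two bonds form, C8-C3 and C4-C9, joining the alkene carbons to opposite ring carbons. C3-C9 drops to a single bond. Of the azine ring's bonds, N2-N11 and C6-N1 are double bonds on the right-hand side, and C8-N2, N11-C4, C6-C8 and C4-N1 are single bonds. One group is changed between the two reactions: C9 carries a methoxy group in the methoxy member and a nitro group in the nitro member. That group stands on C9 on both sides, and C9 is one of the atoms whose bonds change: an alkene carbon on the left-hand side, a carbon bonded to C3 and C4 on the right-hand side.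

Neither kind of energy has structures of its own: structures and harmonic frequencies are those of B3LYP-D3(BJ)/def2-SVP; a reaction energy is, for both members, the difference between the separate, relaxed molecules of the two sides, left-hand side subtracted from right-hand side; reaction energies are ranked with their signs, the more negative being the lower, and not ranked at 1.0 kcal/mol or less apart; the level B3LYP-D3(BJ)/def2-SVP and the gas phase are common to the four reaction energies; the conditions behind a free energy are an ideal gas at 1 atm for each molecule, and 298.15 K; a product that is one molecule has less free motion than the two reactants had, and only the free energy counts that loss of entropy.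

The methoxy member has a reaction energy of -10.8 kcal/mol in electronic energy, the nitro member one of -12.6 kcal/mol: a difference of 1.8 kcal/mol, and the nitro member lies lower.

The methoxy member's reaction energy in free energy amounts to 6.6 kcal/mol, the nitro member's to 5.4 kcal/mol: a difference of 1.2 kcal/mol, and the nitro member lies lower.

On paper, the nitro member's reaction forwards and the methoxy member's backwards add up to an exchange, whose energy is the nitro member's reaction energy less the methoxy member's.

The shifts from electronic energy to free energy are +17.4 kcal/mol (the methoxy member) and +18.0 kcal/mol (the nitro member): the difference goes from -1.8 kcal/mol to -1.2 kcal/mol, a change of 0.6 kcal/mol.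

The count for this class covers 319 pairs built from 277 reactions: one reaction energy shifts by 18.9 kcal/mol and a pair's difference by 0.6 kcal/mol (median sizes); in eight pairs out of ten the difference changes by 1.1 kcal/mol at most; 233 pairs can be ranked in electronic energy, and in free energy the ranking is unchanged in 213, reversed in none and lost, as too close, in 20; the pairs counted for the class include this pair.

On a further pair from this class, take the difference in free energy to be its value in electronic energy: within 1.1 kcal/mol of that value eight times out of ten; in 213 of the 233 ranked pairs the lower member stays the same; single reaction energies are shifted at least twice as much, 18.9 kcal/mol against 0.6 kcal/mol in the median; the accuracy of the harmonic treatment is not what these counts test.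

This pair's own difference changes by 0.6 kcal/mol between the two settings, within the rule's 1.1 kcal/mol; in electronic energy as in free energy, the lower reaction energy belongs to the nitro member.

How often such an estimate holds was counted on some computed cases of the class; for further cases it may hold less often.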